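How high is the barrier of the step below, and how does the quoted number change with its starting point and with the level of theory?

In `C/[CH:3]=[CH:8]\[CH:5]=[CH2:6].N#Cc1cccc([CH:7]=[O:4])c1>>C[C@H:3]1[CH:8]=[CH:5][CH2:6][O:4][C@@H:7]1c1cccc(C#N)c1`, C3 carries a methyl group and C6 is a methylene end of the diene, while C7 carries the aryl ring, with the cyano group meta to the aldehyde carbon. C3-C7 and C6-O4 are the two new bonds. C8-C5 rises to a double bond, while C3-C8, C5-C6 and C7-O4 each drop to a single bond. The atoms C3, C8, C5, C6, O4 and C7 make up the six-membered ring of the product `C[C@H]1C=CCO[C@@H]1c1cccc(C#N)c1`.

As drawn, from left to right, this step is a hetero-Diels-Alder reaction of a diene with a heterodienophile.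

The forecaster reasoned that an aldehyde carbonyl would be a modest partner for the diene. It thought that the cyano group should help somewhat by lowering the acceptor orbital on C7. It reasoned that the methyl group on C3 should raise the donor capacity of the diene. The forecaster argued that this methyl group would point inward in the reactive arrangement and that the penalty would carry into the transition state.

The reaction energy was a separate question for the forecaster. It reasoned that trading two pi bonds for two sigma bonds should release energy. It expected less release than with a carbon-carbon partner, because the carbonyl pi bond should be strong and the conjugation between aldehyde and aryl ring should be lost.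

The level is ωB97M-V/def2-TZVP//B3LYP-D3(BJ)/def2-SVP in the gas phase, the energies are given in electronic energy and a barrier is counted from the separated molecules, unless something else is named. The calculation gives a 27.9 kcal/mol barrier at ωB97M-V/def2-TZVP//B3LYP-D3(BJ)/def2-SVP in the gas phase, in electronic energy, above the separated molecules. The blind forecast of 29.0 kcal/mol for the barrier in electronic energy above the separated molecules at ωB97M-V/def2-TZVP//B3LYP-D3(BJ)/def2-SVP in the gas phase lies 1.1 kcal/mol over the calculated value and counts as a hit.

The partners offer a second starting point, and from there the same saddle point has a 31.2 kcal/mol barrier at ωB97M-V/def2-TZVP//B3LYP-D3(BJ)/def2-SVP in the gas phase, in electronic energy, above the complex of the two partners. For the level of the geometries, counted from the complex of the two partners the barrier in electronic energy at B3LYP-D3(BJ)/def2-SVP in the gas phase is 5.0 kcal/mol higher than counted from the separated molecules. The depth of the complex is no sharp number here: in a double-zeta basis close partners borrow each other's basis functions, and that lowers both the complex and the transition state by a few kcal/mol against the separated molecules.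

The next question is the level of theory. With the saddle point and the minima on both sides kept as optimised at B3LYP-D3(BJ)/def2-SVP, the barrier in electronic energy above the separated molecules in the gas phase comes to 23.0 kcal/mol at B3LYP-D3(BJ)/def2-SVP, 24.1 kcal/mol at M06-2X/6-31G(d), 26.3 kcal/mol at ωB97X-D/def2-SVP and 27.9 kcal/mol at ωB97M-V/def2-TZVP. Taking the shifts one at a time, in electronic energy in the gas phase, the change from B3LYP-D3(BJ)/def2-SVP to M06-2X/6-31G(d)//B3LYP-D3(BJ)/def2-SVP raises the barrier, counted from the separated molecules, by 1.1 kcal/mol. In the same way, in electronic energy in the gas phase, the change from B3LYP-D3(BJ)/def2-SVP to ωB97X-D/def2-SVP//B3LYP-D3(BJ)/def2-SVP raises the barrier, counted from the separated molecules, by 3.3 kcal/mol.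

Last comes where the step leads. The path has a -21.0 kcal/mol reaction energy at ωB97M-V/def2-TZVP//B3LYP-D3(BJ)/def2-SVP in the gas phase, in electronic energy, between the minima at the two ends of the path. The geometry's own level has a -16.9 kcal/mol reaction energy at B3LYP-D3(BJ)/def2-SVP in the gas phase, in electronic energy, between the minima at the two ends of the path. The overall step has a -25.8 kcal/mol reaction energy at ωB97M-V/def2-TZVP//B3LYP-D3(BJ)/def2-SVP in the gas phase, in electronic energy, between the separate, relaxed molecules of the two sides. The blind forecast of -19.0 kcal/mol for the reaction energy in electronic energy between the separate, relaxed molecules of the two sides at ωB97M-V/def2-TZVP//B3LYP-D3(BJ)/def2-SVP in the gas phase lies 6.8 kcal/mol over the calculated value.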